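On one reacting carbon a methyl group stands beside three hydrogens; on the other stand a methyl group, a doubly bonded imine nitrogen and a nitro group, in the step `C[CH3:6].[H]/N=[C:7](\C)[N+:2](=O)[O-]>>[H]/N=[C:7](\C)[CH2:6]C.O=[NH+:2][O-]`. A carbon-carbon bond forms, a hydrogen-nitrogen bond forms, a carbon-hydrogen bond breaks and a carbon-nitrogen bond breaks: this pattern the step shares with the other members of its class, steps that start from two molecules, all from a public data set, all recomputed alike. The class takes in which changing bonds share an atom and leaves out all else in a structure; in size the members go up to 10 non-hydrogen atoms. Ethane, `C[CH3:6]`, supplies C6, and H6 is one of the three hydrogens on that carbon. The partner, `[H]/N=[C:7](\C)[N+:2](=O)[O-]`, is an imine whose nitrogen bears one hydrogen; its carbon, C7, also bears the methyl group and, through N2, the nitro group. N2 carries a positive formal charge and is joined to two oxygens, one by a double bond and one by a single bond, and that second oxygen carries a negative formal charge. C6 and C7 are neutral as drawn, and C7 bears no hydrogen. In this step C6-H6 breaks and N2-C7 breaks, and C7-C6 forms and N2-H6 forms. At the saddle point the reacting atoms C6, H6, N2 and C7 form a ring of four atoms. New in `[H]/N=[C:7](\C)[CH2:6]C` is the ethyl group on C7, in the place of the nitro group; new in `O=[NH+:2][O-]` is the former H6 on N2, which bears the two oxygens. Both barriers are electronic energies in the gas phase, counted from the separated molecules, on geometries from B3LYP-D3(BJ)/def2-SVP. +4.3 kcal/mol: by so much this step's barrier moves from B3LYP-D3(BJ)/def2-SVP, 67.2 kcal/mol, to ωB97M-V/def2-TZVP, 71.5 kcal/mol. Of its class 130 steps are computed alike: for them that move has a median of +4.6 kcal/mol, and eight of ten lie between +3.1 kcal/mol and +6.4 kcal/mol: this step lies inside that span. The barrier at B3LYP-D3(BJ)/def2-SVP with the class's median added came within 1.8 kcal/mol of the barrier at ωB97M-V/def2-TZVP in eight of ten or more of these steps: allow for as much on a next step of the class. If nothing is added, this step's barrier at B3LYP-D3(BJ)/def2-SVP is 4.3 kcal/mol off the one at ωB97M-V/def2-TZVP; once the median is added the distance is 0.3 kcal/mol (the sum: 71.8 kcal/mol): within the allowance. This step belongs to the 130 steps counted.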